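`N#Cc1cccc(C[N+:2]([B-:9](F)(F)[CH2:1][CH:5]=[CH2:3])=[CH2:8])c1`

C3-C8 has to form and C1-B9 has to break: `N#Cc1cccc(C[N+:2]([B-:9](F)(F)[CH2:1][CH:5]=[CH2:3])=[CH2:8])c1>>N#Cc1cccc(C[N:2]([B:9](F)F)[CH2:8][CH2:3][CH:5]=[CH2:1])c1`. The step drawn here, read from left to right, is a transfer of the allyl group from boron to the imine carbon within the adduct of an allylborane with an imine, over a ring of six, giving an aminoborane. On the left stands one molecule with two formal charges, plus on N2 and minus on B9. B9 is four-coordinate, bearing two fluorines, the allyl carbon C1 and N2. The allyl chain is C1, C5, C3, with its double bond between C5 and C3 and a methylene end at C3. C8 is a methylene end as well, doubly bonded to N2. The other group on N2 is a benzyl group, its ring holding a cyano group meta to the benzylic carbon. On the right stands one molecule too, with no formal charge on any atom. Its nitrogen N2 carries an open chain of four carbons, C8, C3, C5, C1, attached through C8, and the two methylene ends of the left side are neighbours in that chain. B9 is three-coordinate on this side. C5-C1 rises to a double bond, which gives the chain a terminal alkene with C1 as its methylene end. C3-C5 drops to a single bond. N2-C8 drops to a single bond, and C8 becomes a plain methylene link between N2 and C3. A single level serves throughout, B3LYP-D3(BJ)/def2-SVP in the gas phase, for geometries and harmonic frequencies too; both reaction energies are taken between the reactant and the product, each at its lowest located minimum, the reactant side's energy being taken off the product side's; the class is one in which one molecule becomes another; each species counts as an ideal gas at 1 atm, 298.15 K; what is called the entropy term is minus the temperature times the change of entropy: plus where entropy is lost, minus where it is gained. A correction of -0.3 kcal/mol leads from this step's reaction energy of -24.7 kcal/mol in electronic energy to -25.0 kcal/mol in free energy. -1.9 kcal/mol is the entropy term by itself: with the count of molecules unchanged, translation carries over and rotation nearly so; what is left of the correction, +1.6 kcal/mol, is zero-point energy and thermal enthalpy. Taking every class together, over 17,607 computed steps in which one molecule becomes another, none larger than 26 non-hydrogen atoms, the corrections have their median at +0.1 kcal/mol; -1.6 kcal/mol to +3.1 kcal/mol holds four in five; a step of an unknown class can go by the rule by the count of molecules: its electronic reaction energy alone, with a margin of 3.0 kcal/mol. +1.5 kcal/mol is the median correction of 192 counted steps of this one class; four in five of them lie from +0.5 kcal/mol to +2.6 kcal/mol; this step's own correction lies under that range. For a further step of the class: add 1.5 kcal/mol to its electronic reaction energy to obtain the one in free energy; margin 1.1 kcal/mol, that range's farthest reach from its median, which covers at least four in five of the counted steps; what the margin covers is the correction's spread, not the error of a reaction energy; this class's margin exceeds half of its median correction (1.1 kcal/mol against 1.5 kcal/mol): four in five counted steps are corrected the same way, by anything from +0.5 kcal/mol to +2.6 kcal/mol, so the class's rule gives the sign rather than the amount. On this step the rule by the count of molecules adds nothing: -24.7 kcal/mol against -25.0 kcal/mol computed, 0.3 kcal/mol apart, inside the count's margin of 3.0 kcal/mol. The class's rule on this step: -24.7 kcal/mol plus 1.5 kcal/mol gives -23.2 kcal/mol, which lies 1.8 kcal/mol from the computed -25.0 kcal/mol, outside the class's margin of 1.1 kcal/mol; on this step the rule by the count of molecules is the closer of the two.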